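The bonds to be made and broken between the labelled atoms can be read from the reaction as drawn: `[cH:11]1[cH:3][n:8][n:6][cH:1][n:4]1.CC(=O)N[CH:7]=[CH2:2]>>CC(=O)N[C@@H:7]1[C@H:3]2[CH:11]=[N:4][C@H:1]([N:6]=[N:8]2)[CH2:2]1`. As drawn, from left to right, this step is a Diels-Alder reaction of an azine with an alkene. Two bonds are new on the product side, C3-C7 and C1-C2, and no pair of atoms bonded on the reactant side is parted. One reactant is a triazine, a six-membered ring that runs C11, C3, N8, N6, C1, N4 and closes back on C11. C3 and C1 stand opposite each other in that ring, and each carries one hydrogen. C3 is bonded to C11 and N8, and C1 to N6 and N4. The other reactant is an alkene with C7 double-bonded to C2. C7 carries one hydrogen and the nitrogen of an acetamide group, and C2 is a methylene end. C3-C7 joins C3 to the alkene carbon that bears this group, and C1-C2 joins C1 to the methylene end. The product is one bicyclic molecule with C3 and C1 as bridgeheads, linked by three bridges of two atoms: C11 and N4, N8 and N6, C7 and C2. C11-N4 and N8-N6 each rise to a double bond. C7-C2, C3-N8, N6-C1, C11-C3 and C1-N4 each drop to a single bond. C7, C3 and C1 are drawn as stereocentres in the product. Electronic energies in the gas phase are used throughout; both levels are run on one set of geometries, from B3LYP-D3(BJ)/def2-SVP; a reaction energy is the difference between the separate, relaxed molecules of the two sides. This step's reaction energy is -12.2 kcal/mol at B3LYP-D3(BJ)/def2-SVP and -7.6 kcal/mol at B3LYP-D3(BJ)/def2-TZVP: the reaction energy shifts by +4.6 kcal/mol. Over 586 counted steps of this class, the shift has its median at +6.0 kcal/mol; +5.1 kcal/mol to +7.5 kcal/mol holds eight of ten; this step, one of those counted, lies under that span. On a further step of the class, the reaction energy at B3LYP-D3(BJ)/def2-TZVP is estimated as the one at B3LYP-D3(BJ)/def2-SVP plus 6.0 kcal/mol, give or take 1.5 kcal/mol, as far as that span reaches from the median; such a margin covers the move from one level to the other and says nothing of the error left at the second. Worked on this step, -12.2 kcal/mol plus 6.0 kcal/mol makes -6.2 kcal/mol; the calculation at B3LYP-D3(BJ)/def2-TZVP has -7.6 kcal/mol, 1.4 kcal/mol away, inside the margin; a step beyond the span's end nearer the median can still lie inside the margin, which is the span's longer side. With the geometries unchanged, a better level, ωB97M-V/def2-TZVP, gives this step a reaction energy of -16.9 kcal/mol.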